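`N#C[C:8]#[N+:7][O-:6].C[CH:3]=[S:5]`

At the saddle point the reacting atoms form a ring of five atoms, C8, N7, O6, C3 and S5, and the bonds of this step change inside it: `N#C[C:8]#[N+:7][O-:6].C[CH:3]=[S:5]>>C[C@@H:3]1[O:6][N:7]=[C:8](C#N)[S:5]1`. The step drawn here, read from left to right, is a 1,3-dipolar cycloaddition of a nitrile oxide to a thiocarbonyl group. In `N#C[C:8]#[N+:7][O-:6]`, C8 carries the cyano group and a triple bond to N7; N7 bears the positive formal charge, and O6, bonded to N7, bears the negative one. In `C[CH:3]=[S:5]`, C3 carries the methyl group and a double bond to S5. Two bonds form, C8-S5 and O6-C3. S5-C3 drops to a single bond, and C8-N7, drawn triple on the left, stands double on the right. The product `C[C@@H]1ON=C(C#N)S1` carries no formal charges.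

The saddle point and the minima on both sides were optimised at B3LYP-D3(BJ)/def2-SVP; each other level named below is a single point on those geometries. How high is the barrier, what is the reaction energy, and how far do these two numbers differ from level to level? Unless something else is named, barriers are counted from the separated molecules and given in electronic energy, in the gas phase, at B3LYP-D3(BJ)/def2-SVP. The geometry's own level gives a 3.0 kcal/mol barrier at B3LYP-D3(BJ)/def2-SVP in the gas phase, in electronic energy, above the separated molecules. For the two sides of the step it gives a -38.6 kcal/mol reaction energy at B3LYP-D3(BJ)/def2-SVP in the gas phase, in electronic energy, between the separate, relaxed molecules of the two sides.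

The first single point takes the dispersion term away and keeps the basis set. The barrier it yields is an 8.4 kcal/mol barrier at B3LYP/def2-SVP//B3LYP-D3(BJ)/def2-SVP in the gas phase, in electronic energy, above the separated molecules. The reaction comes out with a -32.9 kcal/mol reaction energy at B3LYP/def2-SVP//B3LYP-D3(BJ)/def2-SVP in the gas phase, in electronic energy, between the separate, relaxed molecules of the two sides. At B3LYP-D3(BJ)/def2-SVP, in electronic energy, the D3(BJ) dispersion term lowers the barrier, counted from the separated molecules, by 5.4 kcal/mol.

The next single point keeps the dispersion term and changes the basis set, which brings a 2.2 kcal/mol barrier at B3LYP-D3(BJ)/6-31G(d)//B3LYP-D3(BJ)/def2-SVP in the gas phase, in electronic energy, above the separated molecules. Beside it stands a -42.0 kcal/mol reaction energy at B3LYP-D3(BJ)/6-31G(d)//B3LYP-D3(BJ)/def2-SVP in the gas phase, in electronic energy, between the separate, relaxed molecules of the two sides. Put against the geometry's own level, going from B3LYP-D3(BJ)/def2-SVP to B3LYP-D3(BJ)/6-31G(d)//B3LYP-D3(BJ)/def2-SVP, in electronic energy in the gas phase, moves the barrier, counted from the separated molecules, by 0.8 kcal/mol: the two values count as about the same.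

Another functional with the original basis set and the dispersion term comes next, and it yields a 3.2 kcal/mol barrier at PBE0-D3(BJ)/def2-SVP//B3LYP-D3(BJ)/def2-SVP in the gas phase, in electronic energy, above the separated molecules. The two sides of the step then stand at a -44.5 kcal/mol reaction energy at PBE0-D3(BJ)/def2-SVP//B3LYP-D3(BJ)/def2-SVP in the gas phase, in electronic energy, between the separate, relaxed molecules of the two sides. Here, going from B3LYP-D3(BJ)/def2-SVP to PBE0-D3(BJ)/def2-SVP//B3LYP-D3(BJ)/def2-SVP, in electronic energy in the gas phase, moves the barrier, counted from the separated molecules, by 0.2 kcal/mol: the two values count as about the same.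

The remaining single point changes functional and basis set at once, and it comes to an 8.3 kcal/mol barrier at M06-2X/def2-TZVP//B3LYP-D3(BJ)/def2-SVP in the gas phase, in electronic energy, above the separated molecules. For the reaction it gives a -46.1 kcal/mol reaction energy at M06-2X/def2-TZVP//B3LYP-D3(BJ)/def2-SVP in the gas phase, in electronic energy, between the separate, relaxed molecules of the two sides. Finally, going from B3LYP-D3(BJ)/def2-SVP to M06-2X/def2-TZVP//B3LYP-D3(BJ)/def2-SVP, in electronic energy in the gas phase, raises the barrier, counted from the separated molecules, by 5.3 kcal/mol.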